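Let us start with what is on the board. The reactant `C[C@H:6]1[C:3](=[O:9])[CH2:8][CH:4]=[C:7]1c1ccccc1` is a five-membered ring with a carbonyl group, a ring double bond, a methyl group and a phenyl group. The carbonyl carbon is C3, with O9 on it. On one side of C3 stands C6, which carries the methyl group and one hydrogen. On the other side stands C8, a methylene carbon. C6 is joined to C7, which carries the phenyl group, and C7 is double-bonded to C4, which is joined to C8.

Both rival paths make the same changes. C6-C3 breaks and C8-C3 breaks, and C3 departs with O9 as carbon monoxide. C6-C7 rises to a double bond, C4-C8 rises to a double bond, C3-O9 rises to a triple bond, and C7-C4 drops to a single bond. We write the Z-alkene path as `C[C@H:6]1[C:3](=[O:9])[CH2:8][CH:4]=[C:7]1c1ccccc1>>C/[CH:6]=[C:7](\c1ccccc1)[CH:4]=[CH2:8].[C-:3]#[O+:9]`. The E-alkene path is drawn from `C[C@@H:6]1[C:3](=[O:9])[CH2:8][CH:4]=[C:7]1c1ccccc1`, with the opposite configuration at C6, and we write it as `C[C@@H:6]1[C:3](=[O:9])[CH2:8][CH:4]=[C:7]1c1ccccc1>>C/[CH:6]=[C:7](/c1ccccc1)[CH:4]=[CH2:8].[C-:3]#[O+:9]`. The two drawings of the reactant are mirror images, and either enantiomer can take either path. The bonds are the same on both, and the fork lies in the name of the alkene: `C=C/C(=C/C)c1ccccc1` is the Z-alkene product and `C=C/C(=C\C)c1ccccc1` is the E-alkene product.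

What would one expect from the structures alone? The forecaster pictured C6 and C8 turning as the ring opens. On the E-alkene path the methyl group would swing inward, toward the hydrogens on C8. On the Z-alkene path it would swing outward, beside the phenyl group. The forecaster reasoned that the inward methyl group would be pressed against the inner hydrogen on C8. The forecaster judged that the phenyl ring could rotate to make room for the outward methyl group. The forecaster expected that the Z-alkene path would have the lower barrier, and that the gap would be one it could put a figure on.

Barriers are counted from the reactant at its lowest located minimum; unless something else is named they are given in electronic energy, in the gas phase, at ωB97M-V/def2-TZVP//B3LYP-D3(BJ)/def2-SVP. Now the two barriers. The blind forecast that the Z-alkene path would have the lower barrier holds: the barrier in electronic energy above the reactant at its lowest located minimum at ωB97M-V/def2-TZVP//B3LYP-D3(BJ)/def2-SVP in the gas phase on the E-alkene path, 60.2 kcal/mol, is higher than that on the Z-alkene path, 55.8 kcal/mol. The blind forecast of 2.0 kcal/mol for the gap by which the Z-alkene path would lie below the other, both barriers taken in electronic energy above the reactant at its lowest located minimum at ωB97M-V/def2-TZVP//B3LYP-D3(BJ)/def2-SVP in the gas phase, came out 2.4 kcal/mol too small.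

Let us walk to each saddle point in turn. By bond order is meant the Wiberg bond order in the IAO basis, at B3LYP-D3(BJ)/def2-SVP. The Z-alkene structure has 2.11 Å for C6-C3 and 2.13 Å for C8-C3 at the Z-alkene transition state. At the Z-alkene transition state, C8-C3 and C6-C3 are about equally far along, and the two breaking bonds have made 58% of their change in bond order on average at the Z-alkene transition state. We also note a synchronicity of 0.99 at the Z-alkene transition state. Turning to the other saddle point, we find 2.01 Å for C6-C3 and 2.28 Å for C8-C3 at the E-alkene transition state. There the two breaking bonds have made 59% of their change in bond order on average, and we note a synchronicity of 0.88 at the E-alkene transition state. As for the position along the path, the transition state is central in both paths.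

Now we can state the outcome of the comparison. The Z-alkene path is favoured over the E-alkene path, of the paths computed. In numbers, the barrier in electronic energy above the reactant at its lowest located minimum at ωB97M-V/def2-TZVP//B3LYP-D3(BJ)/def2-SVP in the gas phase of the Z-alkene path lies 4.4 kcal/mol below that of the E-alkene path.

What sets the two saddle points apart? We take the breaking bonds one at a time. C6-C3 at the Z-alkene transition state, 2.11 Å, is longer than that bond at the E-alkene transition state, 2.01 Å. C8-C3 at the E-alkene transition state, 2.28 Å, is longer than that bond at the Z-alkene transition state, 2.13 Å. Next we put the balance between them side by side: the synchronicity at the Z-alkene transition state, 0.99, is larger than that at the E-alkene transition state, 0.88. On the progress of the two bonds, the mean share of their change in bond order that the two breaking bonds have made at the E-alkene transition state, 59%, and that at the Z-alkene transition state, 58%, are about the same. For the products, the reaction energy in electronic energy between the separate, relaxed molecules of the two sides at ωB97M-V/def2-TZVP//B3LYP-D3(BJ)/def2-SVP in the gas phase on the E-alkene path, 26.9 kcal/mol, is higher than that on the Z-alkene path, 25.4 kcal/mol. Beside all this stands a second pair of barriers: the barrier in electronic energy above the reactant at its lowest located minimum at B3LYP-D3(BJ)/def2-SVP in the gas phase on the Z-alkene path, 53.7 kcal/mol, is lower than that on the E-alkene path, 57.9 kcal/mol.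

Does the C6-C3 distance at the transition state go along with the barrier in this pair?

In this pair the lower barrier in electronic energy above the reactant at its lowest located minimum at ωB97M-V/def2-TZVP//B3LYP-D3(BJ)/def2-SVP in the gas phase goes with the longer C6-C3 distance at the transition state.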